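What happens in this step between ketene and an alkyne, and what does its barrier tell me about a further step of the same kind? Start from the drawing, `O=[C:9]=[CH2:3].C[Si](C)(C)[C:4]#[CH:8]>>C[Si](C)(C)[C:4]1=[CH:8][C:9](=O)[CH2:3]1`. C4 carries a trimethylsilyl group and C8 a hydrogen, while C3 carries two hydrogens and C9 an oxygen. The step drawn here, read from left to right, is a [2+2] cycloaddition of a ketene with an alkyne to a cyclobutenone. Ketene, `[CH2:3]=[C:9]=O`, has C3 doubly bonded to C9. The alkyne, `[CH:8]#[C:4][Si](C)(C)C`, is terminal, with C4 triply bonded to C8. Two bonds form: C3-C4 is a new bond, and C9-C8 is a new bond. C3-C9 drops to a single bond, and C8-C4 drops to a double bond. The product, `C[Si](C)(C)C1=CC(=O)C1`, is a ketone with a four-membered ring, and the silyl group stands on a carbon of the ring's double bond. No structure was relaxed in a solvent model: each such model acts on the gas-phase geometries as they are; as its zero a barrier has the separated molecules; all barriers rest on electronic energies from B3LYP-D3(BJ)/def2-SVP. In the gas phase this step's barrier is 20.3 kcal/mol; in a conductor-like polarizable continuum model of acetonitrile it is 18.8 kcal/mol, a shift of -1.5 kcal/mol with the change of medium. In the class as counted, 80 steps, the shift of the barrier has -1.7 kcal/mol as its median and -3.2 kcal/mol to -0.4 kcal/mol as the span of eight in ten; this step, itself counted, lies within that span. With a further step of the class in view, the class's rule gives that step's barrier in the conductor-like model of acetonitrile as the one in the gas phase less 1.7 kcal/mol; the margin that goes with the estimate is 1.5 kcal/mol (so far does the span reach from its median); the margin is as wide as the shift scatters in the class and says nothing of a model's accuracy; with 1.5 kcal/mol of margin on 1.7 kcal/mol, eight cases of ten share the sign of the shift, while its size runs from -3.2 kcal/mol to -0.4 kcal/mol. On the present step 20.3 kcal/mol less 1.7 kcal/mol comes out at 18.6 kcal/mol; the calculation in the conductor-like model of acetonitrile gives 18.8 kcal/mol, and that leaves 0.2 kcal/mol, inside the margin; without the 1.7 kcal/mol of the rule the gap is 1.5 kcal/mol.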